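How far along its path does the saddle point of this step lie, and does the step go with the others of its class?

Let us start at the reactant end of the path, where every bond still stands as drawn, with the bicyclic molecule `CC(C)(C)[C@H]1C[C@@H:3]2[CH:4]=[N:5][C@@:2]1(C)[N:6]=[N:7]2`. Its two bridgehead atoms are the carbons C2 and C3, and three bridges of two atoms each run between them. One bridge is N6 and N7, joined by a double bond. A second is C4 and N5, also joined by a double bond. The third is saturated: a ring carbon bearing a tert-butyl group, bonded to C2, and a methylene carbon, bonded to C3.

The whole step as drawn is `CC(C)(C)[C@H]1C[C@@H:3]2[CH:4]=[N:5][C@@:2]1(C)[N:6]=[N:7]2>>CC(C)(C)[C@H]1C[CH:3]=[CH:4][N:5]=[C:2]1C.[N:7]#[N:6]`.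

As drawn, from left to right, this step is a retro-Diels-Alder loss of dinitrogen from the bicyclic adduct of an azine and an alkene.

Now take the change atom by atom. Two bonds break, C2-N6 and N7-C3, and both break in the same step. The two nitrogens N6 and N7 leave as one molecule, and N6-N7 becomes the triple bond of dinitrogen. The remaining atoms stay bonded in a ring of six, `CC(C)(C)[C@H]1C[CH:3]=[CH:4][N:5]=[C:2]1C`. Inside that ring C2-N5 rises to a double bond, C4-N5 drops to a single bond, and C3-C4 rises to a double bond.

Next, look at what the reacting atoms carry. C2 bears the methyl group and has no hydrogen; its carbon neighbour in the ring is the one with the tert-butyl group. C3 bears one hydrogen, and its neighbours are C4, N7 and the methylene carbon. C4 bears one hydrogen. N5, N6 and N7 carry no substituent at all. The two carbons that lose a nitrogen are therefore different as drawn: C2 is fully substituted, with a methyl group on it and a tert-butyl group next door, while C3 keeps a hydrogen and has a methylene group beside it.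

The path runs from the saddle point down to this bicyclic molecule at one end and to the ring and dinitrogen at the other.

How far a bond has come means the share that it has made of its change in Wiberg bond order between the path's two ends; energies are electronic, at B3LYP-D3(BJ)/def2-SVP, in the gas phase, counted from the minimum at the reactant end of the path. 7.8 kcal/mol is the barrier, -32.2 kcal/mol the reaction energy. The saddle point in numbers: C2-N6 1.81 Å (bond order 0.57) and N7-C3 1.85 Å (bond order 0.56). There the two breaking bonds have come 39% of their way on the mean; in its class, 376 steps computed alike, the median is 39% and eight of ten lie between 36% and 42%: this step lies inside that span. Of these steps the half with a reaction energy of -35.3 kcal/mol or under has its saddle points at a median of 38%, the other half at 39%: within a point of each other: in this class the two halves do not part; this step is of the less downhill half. Three classes computed alike, in the order of their median reaction energies, each with that median and with the median of how far the bonds have come at its saddle points: this step's class, 376 steps: -35.3 kcal/mol, 39%; a ring closure of an alpha-diazoimine to a 1,2,3-triazole, 88 steps: -20.4 kcal/mol, 20%; a 1,3-dipolar cycloaddition of nitrous oxide to an alkene, 79 steps: +0.9 kcal/mol, 42%. Within 3 points of the median of this step's class: there lie eight of ten or more of its steps, and so much a next step of the class has to allow for. At the more reliable ωB97M-V/def2-TZVP the median reaction energy for the 1,3-dipolar cycloaddition of nitrous oxide to an alkene would be about -5 kcal/mol in place of +0.9 kcal/mol, so over half of the steps counted for it are downhill, not uphill.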